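The ring of reacting atoms at the saddle point of `c1ccc([N+:2](=[CH2:1])[O-:6])cc1.C[C:7]#[C:8]C(F)(F)F>>C[C:7]1=[C:8](C(F)(F)F)[O:6][N:2](c2ccccc2)[CH2:1]1` has five members: C1, N2, O6, C8 and C7.

The step drawn here, read from left to right, is a 1,3-dipolar cycloaddition of a nitrone to an alkyne.

What do the structures themselves tell? In `[CH2:1]=[N+:2]([O-:6])c1ccccc1`, C1 is the methylene end, N2 carries the phenyl ring and a formal positive charge, and O6 carries a formal negative charge. In `C[C:7]#[C:8]C(F)(F)F`, C7 bears the methyl group and C8 bears the trifluoromethyl group. Two bonds form: C1-C7 and O6-C8. C1-N2 drops to a single bond. C7-C8, drawn as a triple bond on the left, is drawn as a double bond on the right.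

How high does the saddle point stand at the level where it was found? The saddle point and the minima on both sides were optimised at B3LYP-D3(BJ)/def2-SVP in gas phase, and every other level here is a single point on those geometries. The level is B3LYP-D3(BJ)/def2-SVP in the gas phase, the energies are given in electronic energy and a barrier is counted from the separated molecules, unless something else is named. For the saddle point the calculation finds a 3.4 kcal/mol barrier in electronic energy above the separated molecules at B3LYP-D3(BJ)/def2-SVP in the gas phase. The reaction as a whole comes with a -53.6 kcal/mol reaction energy in electronic energy between the separate, relaxed molecules of the two sides at B3LYP-D3(BJ)/def2-SVP in the gas phase.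

What becomes of these two numbers when the functional stays and the basis set changes? The saddle point now carries an 8.7 kcal/mol barrier in electronic energy above the separated molecules at B3LYP-D3(BJ)/def2-TZVP//B3LYP-D3(BJ)/def2-SVP in the gas phase. For the reaction as a whole this single point gives a -44.7 kcal/mol reaction energy in electronic energy between the separate, relaxed molecules of the two sides at B3LYP-D3(BJ)/def2-TZVP//B3LYP-D3(BJ)/def2-SVP in the gas phase. In electronic energy in the gas phase, the change from B3LYP-D3(BJ)/def2-SVP to B3LYP-D3(BJ)/def2-TZVP//B3LYP-D3(BJ)/def2-SVP raises the barrier, counted from the separated molecules, by 5.3 kcal/mol.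

What of a level that differs in both functional and basis set? The same saddle point now carries a 7.8 kcal/mol barrier in electronic energy above the separated molecules at M06-2X/6-311+G(d,p)//B3LYP-D3(BJ)/def2-SVP in the gas phase. The reaction as a whole comes with a -52.6 kcal/mol reaction energy in electronic energy between the separate, relaxed molecules of the two sides at M06-2X/6-311+G(d,p)//B3LYP-D3(BJ)/def2-SVP in the gas phase. In electronic energy in the gas phase, the change from B3LYP-D3(BJ)/def2-SVP to M06-2X/6-311+G(d,p)//B3LYP-D3(BJ)/def2-SVP raises the barrier, counted from the separated molecules, by 4.4 kcal/mol.

What does a third functional give on the basis set of the second level? A single point on the saddle point gives an 8.8 kcal/mol barrier in electronic energy above the separated molecules at ωB97M-V/def2-TZVP//B3LYP-D3(BJ)/def2-SVP in the gas phase. For the reaction as a whole the calculation has a -53.5 kcal/mol reaction energy in electronic energy between the separate, relaxed molecules of the two sides at ωB97M-V/def2-TZVP//B3LYP-D3(BJ)/def2-SVP in the gas phase. In electronic energy in the gas phase, the change from B3LYP-D3(BJ)/def2-SVP to ωB97M-V/def2-TZVP//B3LYP-D3(BJ)/def2-SVP raises the barrier, counted from the separated molecules, by 5.4 kcal/mol.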